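Reading the structures as drawn: `C[C@H]([C@@H]1NC(=O)NC1=O)[C@H](C)[OH:8].CN(C)c1cc[n+:5]([C:6](C)=O)cc1.CC(=O)[O-:2]>>C[C@H]([C@@H]1NC(=O)NC1=O)[C@H](C)[O:8][C:6](C)=O.CC(=O)[OH:2].CN(C)c1cc[n:5]cc1`. O8 is the hydroxyl oxygen of the substrate, carrying H8, and its carbon bears a methyl group. The neighbouring carbon bears a second methyl group and the ring. That ring is five-membered, with two nitrogens and two carbonyl groups. C6 is the carbonyl carbon of the acetyl group, bonded to a methyl group, to its own oxygen and to N5. N5 is the positively charged ring nitrogen of the acetyl dimethylaminopyridinium, and the dimethylamino group stands para to it on that ring. O2 is an oxygen of the acetate, which has a formal negative charge.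

The step is an acyl transfer from an acyl pyridinium ion to an alcohol, with a carboxylate taking the proton. O8-C6 forms, H8-O2 forms, C6-N5 breaks and O8-H8 breaks. In the products O8 bears the acetyl group, O2 bears the former H8, and N5 is a neutral ring nitrogen.

So, at the transition state: how close is O8 to C6, how much has C6-N5 stretched, and is H8 nearer O8 or O2? The optimised structure shows O8-C6 at 1.93 Å and H8-O2 at 1.20 Å and C6-N5 at 1.54 Å and O8-H8 at 1.21 Å in the transition structure. For comparison, the bonds that break show a C6-N5 length of 1.47 Å at the reactant end of the path and O8-H8 at 0.99 Å at the reactant end of the path. The bonds that form show O8-C6 at 1.37 Å at the product end and H8-O2 at 0.98 Å at the path's product end.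

Now the bond orders, and a note for later: Wiberg bond orders were taken from GFN2-xTB. Around C6 the computation shows a bond order of 0.33 for O8-C6 in the transition structure and a bond order of 0.81 for C6-N5. Around H8 there is a bond order of 0.39 for O8-H8 and a bond order of 0.44 for H8-O2.

How high does the barrier lie, and how do the two sides compare in energy? The source of both geometries and energies is OrbMol v2, a neural network potential. The potential aims to copy ωB97M-V/def2-TZVPD. A small network taught on like steps at the potential's target DFT level corrected each electronic energy. For the energies, the zero is the minimum on the reactant side, in gas-phase electronic energy; at the reactant end the molecules form one complex. This step has a barrier of 9.4 kcal/mol. Across the step there is an energy change of -12.6 kcal/mol between the path's two minima, where the products lie together as one complex. The start is one located arrangement of the partners, in one conformer, which need not be the lowest. Zero-point energy is missing from the electronic energies, while a hydrogen moves in this step. Not drawn is a hydrogen bond at all three points, from a hydrogen on nitrogen that stays on its atom to O2. The path ends with the pyridine off the carbon, and a shallow adduct in between cannot be ruled out at the reference level.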